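In the reactant `CS[C:6](=[S:8])[O:1][CH2:9][CH2:5]C(F)(F)F`, C6 bears three groups: the thiocarbonyl sulfur S8, a methylsulfanyl group and the oxygen O1. O1 joins C6 to the methylene carbon C9, and C9 is bonded to C5, a second methylene carbon that bears the trifluoromethyl group and the hydrogen H5. The products as drawn are `CS[C:6]([SH:8])=[O:1]` and `FC(F)(F)[CH:5]=[CH2:9]`. The step drawn here, read from left to right, is a Chugaev elimination. The hydrogen H5 passes from C5 to S8: the H5-C5 bond breaks and the H5-S8 bond forms. The C9-O1 bond breaks, which separates the two products. C6-S8 drops to a single bond, and O1-C6 rises to a double bond, which gives a carbonyl group at C6 with the sulfur S8 now bearing the former H5. C5-C9 rises to a double bond, with C9 as the methylene end of the new alkene and C5 as its trifluoromethyl-bearing carbon. At the saddle point the reacting atoms form a ring of six atoms. On geometries from B3LYP-D3(BJ)/def2-SVP throughout: electronic energies in the gas phase, with barriers from the reactant at its lowest located minimum. At B3LYP-D3(BJ)/def2-SVP this step's barrier is 41.1 kcal/mol, at B3LYP-D3(BJ)/def2-TZVP 39.3 kcal/mol: a move by -1.8 kcal/mol. That move has a median of -1.6 kcal/mol in its class (105 steps computed alike) and runs from -2.3 kcal/mol to -1.0 kcal/mol in eight of ten: this step lies inside that span. What carries over to a next step computed alike is the barrier at B3LYP-D3(BJ)/def2-SVP plus the class's median, with an allowance of 0.7 kcal/mol, as an estimate of the barrier at B3LYP-D3(BJ)/def2-TZVP: it held in eight of ten or more of these steps. This step's own barriers, 41.1 kcal/mol at B3LYP-D3(BJ)/def2-SVP and 39.3 kcal/mol at B3LYP-D3(BJ)/def2-TZVP, differ by 1.8 kcal/mol; the class's median added gives a sum of 39.5 kcal/mol, 0.2 kcal/mol away: within the allowance. The 105 steps counted include this step.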